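How does this four-membered ring open, and how far does its barrier depend on the kind of calculation?

Start with the groups around the reacting atoms, in the reaction as drawn: `CO[C:7]1=[C:8](OC)[C@@H:6](C)[C:1]1=O>>CO[C:7](/[C:8](OC)=[CH:6]\C)=[C:1]=O`. On the left, C1, C6, C7 and C8 form a four-membered ring. C7 and C8 each bear a methoxy group, and the ring's carbon-carbon double bond joins these two atoms. C1 is the carbonyl carbon: its oxygen stands outside the ring, and it is bonded to C7 on one side and to C6 on the other. C6 is the ring's saturated carbon, a stereocentre as drawn, and it bears a methyl group and a hydrogen. The step drawn here, read from left to right, is an electrocyclic ring opening of a cyclobutenone to a vinylketene.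

Now go round the ring, bond by bond. One bond breaks, C1-C6, and none forms, so the ring opens between the carbonyl carbon and the stereocentre. The three remaining ring bonds stay in place and change their order. C1-C7 rises to a double bond. C8-C6 rises to a double bond. C7-C8 drops to a single bond. The product is `C/[CH:6]=[C:8](/OC)[C:7](=[C:1]=O)OC`, an open chain. New in it is the ketene unit: C1 now bears its oxygen and C7, each by a double bond, and C7 holds its methoxy group. New as well is the alkene: C6 is now an alkene carbon with its methyl group and hydrogen, and C8 holds its methoxy group. As drawn, the methyl group stands on the same side of this double bond as C7, and across from the methoxy group on C8.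

On geometries from B3LYP-D3(BJ)/def2-SVP throughout: electronic energies in the gas phase, with barriers from the reactant at its lowest located minimum. This step's barrier is 31.6 kcal/mol at B3LYP/def2-SVP and 30.2 kcal/mol at B3LYP-D3(BJ)/def2-SVP: it moves by -1.4 kcal/mol. The class's own record, 578 steps computed alike: a median move of -0.5 kcal/mol, eight of ten from -1.3 kcal/mol to +0.1 kcal/mol: this step lies under the lower end of that span. A small median move, -0.5 kcal/mol: on a next step of this class computed alike allow for 0.8 kcal/mol around the barrier at B3LYP/def2-SVP with the median added: so near the sum came to the barrier at B3LYP-D3(BJ)/def2-SVP in eight of ten or more of these steps. This step's own sum, 31.1 kcal/mol, misses its barrier at B3LYP-D3(BJ)/def2-SVP by 0.9 kcal/mol: more than the allowance.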